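Read from left to right, `c1ccc([C:1](=[O:9])[N-:3][N+:8]#[C:2]c2ccoc2)cc1>>c1ccc(-[c:1]2[o:9][c:2](-c3ccoc3)[n:8][n:3]2)cc1` puts a phenyl group on C1 and a furan ring on C2, and these two rings are the only substituents on the reacting atoms. As drawn, from left to right, this step is a ring closure of an N-acyl nitrile imine to a 1,3,4-oxadiazole.

In the reactant `[O:9]=[C:1]([N-:3][N+:8]#[C:2]c1ccoc1)c1ccccc1`, a chain of four atoms links the two rings: C1, N3, N8 and C2, in that order. C1 is a carbonyl carbon: it holds O9 by a double bond, and the phenyl group and N3 by single bonds. N3 carries a formal negative charge and bears no hydrogen. N8 carries a formal positive charge; it is joined to N3 by a single bond and to C2 by a triple bond. Beyond that triple bond, C2 has one single bond, to the furan ring, which is attached through a carbon that is not adjacent to the furan oxygen. The two formal charges stand on neighbouring nitrogen atoms, and the molecule as a whole is neutral.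

O9 and C2 are separated along the chain by three atoms, C1, N3 and N8, so a bond between them closes a five-membered ring. C2-O9 is the one bond that forms, and no bond breaks. C1-O9 drops to a single bond. N3-C1 gains double-bond character. C2-N8 goes from a triple bond to a double bond. The two nitrogen atoms stay bonded to each other, and the phenyl group and the furan ring undergo no bond change.

The product `c1ccc(-[c:1]2[n:3][n:8][c:2](-c3ccoc3)[o:9]2)cc1` has a new neutral five-membered ring, in which O9 bridges C1 and C2 and the formal charges of N3 and N8 are gone; C1 now bears the phenyl group as a ring carbon, and C2 bears the furan ring.

B3LYP-D3(BJ)/def2-SVP for energies, geometries and harmonic frequencies alike, an ideal gas at 298.15 K and 1 atm; in this class one molecule passes through the saddle point, and barriers count from the reactant at its lowest located minimum. From electronic to Gibbs free energy a barrier adds three changes: zero-point energy, thermal enthalpy, and entropy times minus the temperature. In electronic energy 6.6 kcal/mol, in free energy 7.4 kcal/mol: this reaction's correction comes to +0.8 kcal/mol. The entropy term alone comes to +1.8 kcal/mol: a single molecule keeps its translation and nearly all its rotation on the way to the saddle point. 97 reactions counted for the class: a median correction of +0.8 kcal/mol, four in five between +0.4 kcal/mol and +1.4 kcal/mol; here it lies inside that range. A margin of 0.6 kcal/mol around the electronic barrier plus 0.8 kcal/mol took in at least four in five of these reactions: keep it for a further reaction. Here: 6.6 kcal/mol plus 0.8 kcal/mol makes 7.4 kcal/mol, against 7.4 kcal/mol computed: 0.0 kcal/mol apart, inside the margin.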